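In `C=[C:4](N)/[C:3](=[CH:8]/C)[NH2:6]`, C3 carries the amino nitrogen N6, is doubly bonded to C8 and singly bonded to C4. C8 bears a methyl group and one hydrogen. C4 in turn holds a second amino group and a terminal methylene end. The product `C=[C:4](N)[CH:8](C)[C-:3]=[NH2+:6]` keeps all of these groups but joins them differently, as the labelled reaction `C=[C:4](N)/[C:3](=[CH:8]/C)[NH2:6]>>C=[C:4](N)[CH:8](C)[C-:3]=[NH2+:6]` makes plain. The bond C3-C4 breaks and the bond C4-C8 forms, so the aminovinyl unit built on C4 moves from one carbon to its neighbour. The bond C3-C8 drops to a single bond, and C3-N6 rises to a double bond. In the product as drawn, C3 has only two neighbours and a formal negative charge, while N6 has a formal positive charge. At the saddle point the reacting atoms C3, C4 and C8 form a ring of three atoms.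

Two questions are open for a shift of this kind. How high is the barrier? And how does that number respond when the same stationary points are evaluated with another functional and basis set?

A convention is needed at this stage: barriers are counted from the minimum at the reactant end of the path; unless something else is named they are given in electronic energy, in the gas phase, at B3LYP-D3(BJ)/def2-SVP. For the migration of C4 the calculation gives a barrier of 70.9 kcal/mol in electronic energy above the minimum at the reactant end of the path at B3LYP-D3(BJ)/def2-SVP in the gas phase. The product minimum lies at a reaction energy of 34.3 kcal/mol in electronic energy between the minima at the two ends of the path at B3LYP-D3(BJ)/def2-SVP in the gas phase.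

The nearest relative by name is the same functional and basis set with the dispersion correction left off. Here the calculation gives a barrier of 71.1 kcal/mol in electronic energy above the minimum at the reactant end of the path at B3LYP/def2-SVP//B3LYP-D3(BJ)/def2-SVP in the gas phase, alongside a reaction energy of 34.4 kcal/mol in electronic energy between the minima at the two ends of the path at B3LYP/def2-SVP//B3LYP-D3(BJ)/def2-SVP in the gas phase. As for the shift, going from B3LYP-D3(BJ)/def2-SVP to B3LYP/def2-SVP//B3LYP-D3(BJ)/def2-SVP, in electronic energy in the gas phase, moves the barrier, counted from the minimum at the reactant end of the path, by 0.2 kcal/mol, which counts as about the same.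

The remaining level changes both functional and basis set. It yields a barrier of 69.8 kcal/mol in electronic energy above the minimum at the reactant end of the path at ωB97M-V/def2-TZVP//B3LYP-D3(BJ)/def2-SVP in the gas phase. For the product end it returns a reaction energy of 31.1 kcal/mol in electronic energy between the minima at the two ends of the path at ωB97M-V/def2-TZVP//B3LYP-D3(BJ)/def2-SVP in the gas phase. Set against the level of the geometry, going from B3LYP-D3(BJ)/def2-SVP to ωB97M-V/def2-TZVP//B3LYP-D3(BJ)/def2-SVP, in electronic energy in the gas phase, lowers the barrier, counted from the minimum at the reactant end of the path, by 1.1 kcal/mol.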